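Which bonds have to be made and broken in `C=C1[CH-:1][C:3](=[CH2:6])[N+:8]1(C)C>>C=C([CH:1]=[C:3]=[CH2:6])[N:8](C)C`, and what becomes of N8-C3 and C1-C3? The steps classed with this one are steps that start from one molecule, taken from a public data set and computed anew; they share one pattern of bonds with it: a carbon-nitrogen bond breaks and a carbon-carbon single bond becomes a double bond. Of a structure only the changing bonds, and which of them have an atom in common, decide on membership; 10 non-hydrogen atoms is the largest member's size.

What is the reactant? It is a four-membered ring of N8, C3, C1 and one unlabelled carbon, and it carries no net charge: N8 holds the positive formal charge and C1 the negative one. N8 bears two methyl groups beside its two ring bonds. C1 bears one hydrogen. C3 bears no hydrogen and holds a methylene end, C6, by a double bond. The unlabelled ring carbon, bonded to both N8 and C1, carries a second methylene group outside the ring.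

What has to change at these atoms? N8-C3 breaks, and the ring opens. C1-C3 rises to a double bond.

What is new in the product? It is an open chain with an allene unit: C3 stands between two double bonds, one to C1 and one to C6. N8 is now a neutral amine nitrogen with three single bonds, and C1 is neutral as well, with the formal charges gone from both atoms.

Electronic energies in the gas phase, barriers from the minimum at the reactant end of the path; both levels on geometries from B3LYP-D3(BJ)/def2-SVP. From B3LYP/def2-SVP to B3LYP-D3(BJ)/def2-SVP this step's barrier goes from 9.7 kcal/mol to 10.0 kcal/mol: by +0.3 kcal/mol. Among the 87 steps of its class computed alike the median move is +0.2 kcal/mol; between -0.1 kcal/mol and +0.5 kcal/mol lie eight of ten: this step lies inside that span. The class's median move is small, +0.2 kcal/mol, so it is the allowance that counts; what carries over to a next step computed alike is the barrier at B3LYP/def2-SVP plus the class's median, with an allowance of 0.3 kcal/mol, as an estimate of the barrier at B3LYP-D3(BJ)/def2-SVP: the sum lay that near in eight of ten or more of the steps counted. Left as it stands, this step's 9.7 kcal/mol at B3LYP/def2-SVP lies 0.3 kcal/mol from its barrier at B3LYP-D3(BJ)/def2-SVP; the sum with the median, 9.9 kcal/mol, is 0.1 kcal/mol off, within the allowance. This step is one of the 87 steps counted.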